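The labelled reaction `CCC[C:2]#[N+:9][S-:5].CCOC(=O)[C:3]#[CH:4]>>CCC[c:2]1[n:9][s:5][c:3](C(=O)OCC)[cH:4]1` names the bonds at stake. C2-C4 and S5-C3 have to be made, and C2-N9 and C4-C3, each a triple bond as drawn, end up as bonds of the product's ring; nothing has to be broken outright.

The step drawn here, read from left to right, is a 1,3-dipolar cycloaddition of a nitrile sulfide to an alkyne.

The two partners can be read atom by atom. The nitrile sulfide `CCC[C:2]#[N+:9][S-:5]` carries its reacting atoms in a three-atom unit, with N9 in the middle, C2 at one end and S5 at the other. C2 is triply bonded to N9, N9 bears a formal positive charge, and S5 bears a formal negative charge. The one substituent on this unit is a propyl group, and it stands on C2. S5 carries no group at all.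

The alkyne `[CH:4]#[C:3]C(=O)OCC` is ethyl propiolate. Its triple bond joins C3 to C4. C3 bears the ethyl ester group, attached through the carbonyl carbon of the ester, and C4 bears one hydrogen.

The new bonds link the ends of the two units in one particular sense. C2, the carbon with the propyl group, is joined to C4, the carbon with the hydrogen. S5 is joined to C3, the carbon with the ester group. Both connections are made in the same step as drawn, and no other molecule takes part.

The product `CCC[c:2]1[cH:4][c:3](C(=O)OCC)[s:5][n:9]1` is an isothiazole, a five-membered ring of one sulfur, one nitrogen and three carbons. Going round it from the sulfur, the atoms run S5, N9, C2, C4, C3 and back to S5. S5 stays bonded to N9, and the two formal charges of the nitrile sulfide are gone from the drawing, which shows a neutral ring. The propyl group remains on C2, next to N9. The ester group remains on C3, next to S5. C4 keeps its hydrogen and stands between the two substituted carbons.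

Energies are electronic, at B3LYP-D3(BJ)/def2-SVP in the gas phase, counted from the complex of the two partners; how far a bond has come means the share made of its change in Wiberg bond order between the path's two ends. This step's barrier is 12.0 kcal/mol and its reaction energy -77.5 kcal/mol. At the saddle point C2-C4 measures 2.23 Å (bond order 0.25) and S5-C3 measures 2.86 Å (bond order 0.17). At the saddle point the two forming bonds have come 17% of their way on the mean; its class, 205 steps computed alike, has a median of 18%, with eight of ten from 16% to 20%: this step lies at the lower edge of that span, within a point of its end. Of these steps the half with a reaction energy of -75.4 kcal/mol or under has its saddle points at a median of 17%, the other half at 19%: in this class the bonds have come less far at the saddle points of the more downhill steps; this step is of the more downhill half. Three classes computed alike, in the order of their median reaction energies, each with that median and with the median of how far the bonds have come at its saddle points: this step's own class, 205 steps: -75.4 kcal/mol, 18%; 251 steps of the kind a [2+2] cycloaddition of two ketenes to a 4-alkylidene beta-lactone (the diketene type): -30.8 kcal/mol, 33%; 67 steps of the kind a [1,7]-sigmatropic hydrogen shift: -3.7 kcal/mol, 49%. A next step of this step's class has 2 points to allow for around the class's median: eight of ten or more of its steps keep within that; less far the more downhill that next step is.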